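`FC(F)(F)[CH:3]=[CH2:9].C1CCC([C:4](=[O:7])[O:10][OH:1])C1`

In the alkene `[CH2:9]=[CH:3]C(F)(F)F`, a trifluoromethyl group sits on C3, and the other alkene carbon, C9, is a bare methylene end. The peracid carries the group that varies on its carbonyl carbon C4: a cyclopentyl ring in `O=C(OO)C1CCCC1` and a 4-fluorophenyl ring in `O=C(OO)c1ccc(F)cc1`. The labelled reaction of the cyclopentyl member is `FC(F)(F)[CH:3]=[CH2:9].C1CCC([C:4](=[O:7])[O:10][OH:1])C1>>FC(F)(F)[C@H:3]1[CH2:9][O:1]1.C1CCC([C:4]([OH:7])=[O:10])C1`, and the 4-fluorophenyl member differs from it in that one group alone. As drawn, O1 forms bonds to both C9 and C3, H1 passes from O1 to O7, and O1-O10 breaks. C4 keeps the same neighbours, but it is bonded to O7, which takes up H1, and to O10, which gives up O1. The varied group therefore sits next to the reacting atoms and on neither of the carbons of the alkene.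

The forecaster pictured O1 as the electrophile that the alkene would attack. Any group that drew density from O1 and eased the carboxylate-like charge building on O7 and O10 should lower the barrier. The forecaster argued that the 4-fluorophenyl ring would withdraw density and, mistakenly, that it would delocalise that charge, which a ring on C4 can ease only inductively. The cyclopentyl group was thought to do the opposite. It should donate density toward C4 and leave O1 less electrophilic. The forecaster expected the 4-fluorophenyl peracid to have the lower barrier, and it guessed a figure for the gap.

Barriers are counted from the separated molecules; unless something else is named they are given in electronic energy, in the gas phase, at ωB97M-V/def2-TZVP//B3LYP-D3(BJ)/def2-SVP. The blind forecast that the 4-fluorophenyl member would have the lower barrier holds: the barrier in electronic energy above the separated molecules at ωB97M-V/def2-TZVP//B3LYP-D3(BJ)/def2-SVP in the gas phase for the 4-fluorophenyl member, 29.1 kcal/mol, is lower than that for the cyclopentyl member, 31.2 kcal/mol. For the size of the difference, the blind forecast of 2.0 kcal/mol for the gap by which the 4-fluorophenyl member would lie below the other, both barriers taken in electronic energy above the separated molecules at ωB97M-V/def2-TZVP//B3LYP-D3(BJ)/def2-SVP in the gas phase, came out 0.1 kcal/mol too small, which counts as a hit. In the calculation, the barrier in electronic energy above the separated molecules at ωB97M-V/def2-TZVP//B3LYP-D3(BJ)/def2-SVP in the gas phase of the 4-fluorophenyl member lies 2.1 kcal/mol below that of the cyclopentyl member.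

The transition states come next. By bond order is meant the Wiberg bond order in the IAO basis, at B3LYP-D3(BJ)/def2-SVP. The transition state is early in both members. Attention turns to the two carbon-oxygen bonds that form. At C9, C9-O1 at the transition state of the cyclopentyl member, 1.88 Å, is shorter than that bond at the transition state of the 4-fluorophenyl member, 2.10 Å. Then at C3, C3-O1 at the transition state of the 4-fluorophenyl member, 1.91 Å, is shorter than that bond at the transition state of the cyclopentyl member, 2.12 Å. Within the cyclopentyl member, C3-O1 at the transition state of the cyclopentyl member, 2.12 Å, is longer than C9-O1, 1.88 Å. Within the 4-fluorophenyl member, C3-O1 at the transition state of the 4-fluorophenyl member, 1.91 Å, is shorter than C9-O1, 2.10 Å. In terms of bond order, the share of its change in bond order that C9-O1 has made at the transition state of the cyclopentyl member, 47%, is larger than that at the transition state of the 4-fluorophenyl member, 36%. For the bond at C3, the share of its change in bond order that C3-O1 has made at the transition state of the 4-fluorophenyl member, 43%, is larger than that at the transition state of the cyclopentyl member, 33%.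

The remaining three bonds are H1-O7, O1-H1 and O1-O10. The two members are about the same in the H1-O7 distance, the O1-H1 distance, the O1-O10 distance, the share of its change in bond order that H1-O7 has made, the share of its change in bond order that O1-H1 has made and the share of its change in bond order that O1-O10 has made, all at the transition state. O1-O10 is further along than O1-H1 at the transition state of the cyclopentyl member, and at the transition state of the 4-fluorophenyl member, O1-O10 is further along than O1-H1. At the transition state of the cyclopentyl member, H1-O7 and O1-H1 are about equally far along, and H1-O7 and O1-H1 are about equally far along at the transition state of the 4-fluorophenyl member.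

At the end of the step, the reaction energy in electronic energy between the separate, relaxed molecules of the two sides at ωB97M-V/def2-TZVP//B3LYP-D3(BJ)/def2-SVP in the gas phase for the 4-fluorophenyl member, -48.8 kcal/mol, is lower than that for the cyclopentyl member, -47.5 kcal/mol. The barrier in electronic energy above the separated molecules at B3LYP-D3(BJ)/def2-SVP in the gas phase for the cyclopentyl member, 18.6 kcal/mol, and that for the 4-fluorophenyl member, 17.8 kcal/mol, are about the same.

Does the C3-O1 distance at the transition state go along with the barrier in this pair?

In this pair the lower barrier in electronic energy above the separated molecules at ωB97M-V/def2-TZVP//B3LYP-D3(BJ)/def2-SVP in the gas phase goes with the shorter C3-O1 distance at the transition state.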